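Let us put the step on the board: `CS/[CH:7]=[CH:2]/[CH:1]=[CH2:4].COC(=O)OC[CH:6]=[O:8]>>COC(=O)OC[C@H:6]1[CH2:4][CH:1]=[CH:2][C@@H:7](SC)[O:8]1`. C7 carries the methylthio group, and C4 is an unsubstituted methylene end. C6 is the aldehyde carbon, double-bonded to O8, and next to it stands a methylene carrying the carbonate group. Reading across the arrow, C4-C6 forms and C7-O8 forms. C1-C2 rises to a double bond, while C4-C1, C2-C7 and C6-O8 each drop to a single bond. In the product, O8, C7, C2, C1, C4 and C6 make a six-membered ring. The step drawn here, read from left to right, is a hetero-Diels-Alder reaction of a diene with a heterodienophile.

What should we expect from these structures alone? The forecaster mistakenly reasoned that the methylthio group would make C7 the nucleophilic end of the diene, when a donor on C7 gives that role to the far end, C4. It reasoned that the carbonate group would activate the aldehyde only slightly. The forecaster thought that sulfur would stabilise positive charge at C7 and that this would ease the barrier against a parent butadiene and formaldehyde addition. The forecaster judged that an uncatalysed aldehyde should remain hard to add to the diene. For the reaction energy, the forecaster reasoned that two pi bonds would be traded for two single bonds. It expected the strong carbonyl pi bond to cost exothermicity against an all-carbon case. It thought that sulfur and oxygen on one carbon would stabilise the product and that the lost diene conjugation would figure in the balance.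

Now we need a number, and we need to say what it means. The setting, unless another is named: electronic energy, ωB97M-V/def2-TZVP//B3LYP-D3(BJ)/def2-SVP, the gas phase, with a barrier measured from the separated molecules. The transition state on this path is endo, with its reacting atoms in a ring of six atoms. Its height comes out as a barrier of 18.8 kcal/mol at ωB97M-V/def2-TZVP//B3LYP-D3(BJ)/def2-SVP in the gas phase, in electronic energy, above the separated molecules. The blind forecast of 24.0 kcal/mol for the barrier in electronic energy above the separated molecules at ωB97M-V/def2-TZVP//B3LYP-D3(BJ)/def2-SVP in the gas phase proved 5.2 kcal/mol too high.

Next, the starting point of the count. The two partners also meet in a complex, and that minimum is a zero of its own. The same saddle point then carries a barrier of 23.6 kcal/mol at ωB97M-V/def2-TZVP//B3LYP-D3(BJ)/def2-SVP in the gas phase, in electronic energy, above the complex of the two partners. The gap between the two zeros deserves a line of its own. Counted from the complex of the two partners the barrier in electronic energy at B3LYP-D3(BJ)/def2-SVP in the gas phase is 8.4 kcal/mol higher than counted from the separated molecules. The depth of the complex is no sharp number here: in a double-zeta basis close partners borrow each other's basis functions, and that lowers both the complex and the transition state by a few kcal/mol against the separated molecules.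

Now we hold the structures still and change only the method. Keeping the structures of the saddle point and of the minima on both sides as B3LYP-D3(BJ)/def2-SVP gave them, the barrier in electronic energy above the separated molecules in the gas phase is 10.9 kcal/mol at B3LYP-D3(BJ)/def2-SVP, 22.1 kcal/mol at B3LYP/6-31G(d), 10.9 kcal/mol at B3LYP-D3(BJ)/6-31G(d), 16.5 kcal/mol at B3LYP-D3(BJ)/def2-TZVP and 18.8 kcal/mol at ωB97M-V/def2-TZVP. Let us take the shifts one at a time. With B3LYP-D3(BJ)/def2-SVP as the reference, B3LYP/6-31G(d)//B3LYP-D3(BJ)/def2-SVP gives a barrier, counted from the separated molecules, that is 11.2 kcal/mol higher, in electronic energy in the gas phase. Then, from B3LYP-D3(BJ)/def2-SVP to B3LYP-D3(BJ)/6-31G(d)//B3LYP-D3(BJ)/def2-SVP the barrier, counted from the separated molecules, moves by 0.0 kcal/mol: the two values count as about the same; both barriers are in electronic energy in the gas phase. Finally, with B3LYP-D3(BJ)/def2-SVP as the reference, B3LYP-D3(BJ)/def2-TZVP//B3LYP-D3(BJ)/def2-SVP gives a barrier, counted from the separated molecules, that is 5.6 kcal/mol higher, in electronic energy in the gas phase.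

The path ends at the ring, `COC(=O)OC[C@H]1CC=C[C@@H](SC)O1`. We get a -18.6 kcal/mol reaction energy at ωB97M-V/def2-TZVP//B3LYP-D3(BJ)/def2-SVP in the gas phase, in electronic energy, between the minima at the two ends of the path. We also have a -15.2 kcal/mol reaction energy at B3LYP-D3(BJ)/def2-SVP in the gas phase, in electronic energy, between the minima at the two ends of the path. The separated molecules give a -29.9 kcal/mol reaction energy at ωB97M-V/def2-TZVP//B3LYP-D3(BJ)/def2-SVP in the gas phase, in electronic energy, between the separate, relaxed molecules of the two sides. The blind forecast of -20.0 kcal/mol for the reaction energy in electronic energy between the separate, relaxed molecules of the two sides at ωB97M-V/def2-TZVP//B3LYP-D3(BJ)/def2-SVP in the gas phase proved 9.9 kcal/mol too high.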